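Groups first: in `C[C:3]#[N+:7][O-:5]` a methyl group sits on C3, C3 is triply bonded to N7, and N7 carries a formal positive charge and holds O5, which carries a formal negative charge. In `C1C[C:9](=[O:2])C1` the carbonyl carbon C9 belongs to a four-membered ring, with a ring methylene group on either side. Drawn out: `C[C:3]#[N+:7][O-:5].C1C[C:9](=[O:2])C1>>C[C:3]1=[N:7][O:5][C:9]2(CCC2)[O:2]1`. As drawn, from left to right, this step is a 1,3-dipolar cycloaddition of a nitrile oxide to a carbonyl group. The ends on one side are C3 and O5, and on the other O2 and C9. C3-O2 forms and O5-C9 forms. C3-N7 drops to a double bond, and O2-C9 drops to a single bond. The product `C[C:3]1=[N:7][O:5][C:9]2(CCC2)[O:2]1` has no formal charges and contains a five-membered ring of C3, N7, O5, C9 and O2. C9 is the spiro centre shared with the four-membered ring, and it now bears both O2 and O5. Every structure stays as optimised in the gas phase; a solvent model changes the energy alone; the barriers told here are electronic energies, all at B3LYP-D3(BJ)/def2-SVP; as its zero a barrier has the separated molecules. The barrier of this step is 10.7 kcal/mol in the gas phase, 14.6 kcal/mol in a conductor-like polarizable continuum model of acetonitrile; that makes a shift of +3.9 kcal/mol. Taking the 72 counted steps of the class together, a median shift of +2.8 kcal/mol is found, and a span of +2.3 kcal/mol to +3.5 kcal/mol for eight of ten; this step belongs to those counted and lies above that span. As for a further step of this class, the class's rule gives that step's barrier in the conductor-like model of acetonitrile as the one in the gas phase plus 2.8 kcal/mol; the margin that goes with the estimate is 0.7 kcal/mol (so far does the span reach from its median); the margin tells how well the one medium's barrier can stand in for the other's, nothing on the continuum model's accuracy. On the present step 10.7 kcal/mol plus 2.8 kcal/mol comes out at 13.5 kcal/mol; the barrier computed in the conductor-like model of acetonitrile is 14.6 kcal/mol, and that leaves 1.1 kcal/mol, outside the margin; had nothing been added, 3.9 kcal/mol would lie between the two.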